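Start with the frontier orbitals of the two molecules on your board, where partner A is `COC[N:8]=[N+:9]=[N-:3]`, which bears N3, N8 and N9, and partner B is `[CH2:4]=[CH:1]CC#N`, which bears C1 and C4. Look at partner A: you have the HOMO of partner A at -7.3 eV at B3LYP-D3(BJ)/def2-SVP and the LUMO of partner A at -0.8 eV at B3LYP-D3(BJ)/def2-SVP. Now look at partner B, with the HOMO of partner B at -7.7 eV at B3LYP-D3(BJ)/def2-SVP and the LUMO of partner B at -0.2 eV at B3LYP-D3(BJ)/def2-SVP. You can pair these orbitals across the two molecules in two ways, and the pairings give a gap of 7.1 eV from the HOMO of partner A to the LUMO of partner B at B3LYP-D3(BJ)/def2-SVP and a gap of 6.9 eV from the HOMO of partner B to the LUMO of partner A at B3LYP-D3(BJ)/def2-SVP. Which partner actually hands over electrons? Keep that question open while you look at the drawing.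

Here is the step as drawn: `COC[N:8]=[N+:9]=[N-:3].N#CC[CH:1]=[CH2:4]>>COC[N:8]1[N:9]=[N:3][C@H:1](CC#N)[CH2:4]1`. The step drawn here, read from left to right, is a 1,3-dipolar cycloaddition of an azide to an alkene. What has to change? Read the labels with care. N8 carries the methoxymethyl group and N3 is the terminal nitrogen. C4 is the methylene end of the double bond, and C1 carries the cyanomethyl group. N8-C4 and N3-C1 are the two bonds that form, so a ring of five atoms closes. N8-N9 drops to a single bond, and C4-C1 drops to a single bond as well.

So what does the transition state look like? Take the new bonds by their lengths. N8-C4 at the transition state, 2.12 Å, and N3-C1, 2.15 Å, are about the same. For comparison, you have an N8-C4 distance of 1.46 Å at the product end of the path and an N3-C1 distance of 1.49 Å.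

How far has each new bond come? A word on the terms you need here: bond orders are Wiberg bond orders in the IAO basis and charges are IAO charges, at B3LYP-D3(BJ)/def2-SVP. The bond order of N8-C4 at the transition state, 0.35, and that of N3-C1, 0.36, are about the same. In the calculation, on average the two forming bonds stand at 36% of their change in bond order at the transition state. And the bonds of the starting molecules? The saddle point has an N8-N9 bond order of 1.44, a C4-C1 bond order of 1.55 and an N9-N3 bond order of 2.08.

Now back to your open question: which way does charge go? The computed answer is that partner B has given up 0.03 e of charge at the transition state, and partner A has taken up 0.03 e of charge at the transition state.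

Where does this structure lie between reactant and product? This is an early transition state. What about the course of the path itself? The step has a synchronicity of 0.99 at the transition state, and the path runs in one stage.

Only now do you turn to energies. Energies are given in electronic energy at ωB97M-V/def2-TZVP//B3LYP-D3(BJ)/def2-SVP in the gas phase and a barrier is counted from the complex of the two partners, unless something else is named. How high is the climb? The calculation puts it at a 23.2 kcal/mol barrier in electronic energy above the complex of the two partners at ωB97M-V/def2-TZVP//B3LYP-D3(BJ)/def2-SVP in the gas phase. And where does the step end? You arrive at a reaction energy that comes to -25.1 kcal/mol in electronic energy between the minima at the two ends of the path at ωB97M-V/def2-TZVP//B3LYP-D3(BJ)/def2-SVP in the gas phase.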